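Notes to self on one step, drawn from left to right: `O=c1o[cH:2][cH:1][cH:4][c:5]1Cl.c1ccc([C:9]#[CH:8])nc1>>O=C1O[C@H:2]2[CH:1]=[CH:4][C@:5]1(Cl)[C:9](c1ccccn1)=[CH:8]2`.

The forecaster thought first that the chlorinated ring would act as a four-carbon diene through C2, C1, C4 and C5, and that the alkyne would act as the two-carbon part through C8 and C9. The forecaster judged this a poor diene that would have to give up delocalization on the way to the saddle. The pyridyl ring was thought to activate the alkyne only weakly. The forecaster expected a barrier above that of a well-activated pair, counted from the complex of the two molecules.

The two forming bonds should be unequal. The forecaster mistook the oxygen-bearing C2 for the electron-rich end of the diene, though it is in fact the electron-poor end, and reasoned that the terminal C8 would be the electrophilic end of the alkyne. On this reasoning, that pair should approach most closely. The other pair would then match less well, with chlorine on C5 and the pyridyl ring on C9. The forecaster expected C5-C9 to stay the longer of the two at the saddle. The forecaster reasoned that the lost delocalization would be balanced by the two strong new bonds. The saddle should then sit midway along the path, as a central transition state.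

As drawn, from left to right, this step is a Diels-Alder reaction of a 2-pyrone with an alkyne.

Partner A is `O=c1o[cH:2][cH:1][cH:4][c:5]1Cl`, which bears C1, C2, C4 and C5, and partner B is `[CH:8]#[C:9]c1ccccn1`, which bears C8 and C9.

Reading the drawing: C5 carries the chlorine and is bonded to the carbonyl carbon, C2 is bonded to the ring oxygen, C9 carries the pyridyl ring, and C8 is the terminal alkyne carbon. C5-C9 and C2-C8 are the new bonds. C4-C1 rises to a double bond, C5-C4 and C1-C2 drop to single bonds, and C9-C8 drops from a triple to a double bond. Three two-atom bridges link C2 and C5 in the product: the ring oxygen with the carbonyl carbon, C1 with C4, and C8 with C9. Three questions to carry into the numbers: how close each new bond is at the saddle, how far each has come, and how high the saddle stands.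

Distances to begin with. The optimised structure has C2-C8 at 1.94 Å at the transition state. The forecast of 2.15 Å for C2-C8 is 0.21 Å longer than the calculated value. The same structure has C5-C9 at 2.71 Å. The forecast of 2.60 Å for C5-C9 is 0.11 Å shorter than the calculated value and counts as a hit. Once closed, the bonds show C2-C8 at 1.51 Å at the product end of the path and C5-C9 at 1.54 Å.

What moves at the saddle? The calculation finds a single imaginary frequency of 500i cm-1. C2-C8 makes up 91% of the stretching of the two forming bonds in the imaginary mode, while C5-C9 makes up 9% of the stretching of the two forming bonds in the imaginary mode.

Now for how far the bonds have come: charges are IAO charges and bond orders are Wiberg bond orders in the IAO basis, at B3LYP-D3(BJ)/def2-SVP. The saddle point has a C2-C8 bond order of 0.49 at the transition state and a C5-C9 bond order of 0.16. Around the ring, the same structure has a C4-C1 bond order of 1.44, a C5-C4 bond order of 1.42 and a C1-C2 bond order of 1.29. The alkyne carbons show a C9-C8 bond order of 2.37. In percentages, C2-C8 stands at 48% of its change in bond order, and C5-C9 stands at 16% of its change in bond order. The two forming bonds have made 32% of their change in bond order on average. On the sequence, along the path C5-C9 lags behind C2-C8, and the path has a single stage. The blind forecast that the transition state would be central does not hold: the transition state is early.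

On to the energies. Unless something else is named, an energy here is an electronic energy at ωB97M-V/def2-TZVP on geometries from B3LYP-D3(BJ)/def2-SVP in the gas phase, and a barrier is counted from the complex of the two partners. What does reaching the saddle ask of each molecule? The electronic distortion energy of partner B at B3LYP-D3(BJ)/def2-SVP in the gas phase, 10.9 kcal/mol, is smaller than that of partner A, 19.5 kcal/mol. The 19.5 kcal/mol of electronic energy to distort partner A, the 10.9 kcal/mol of electronic energy to distort partner B and the electronic interaction energy of -18.1 kcal/mol between them add up to the barrier of 12.3 kcal/mol in electronic energy above the separated molecules at B3LYP-D3(BJ)/def2-SVP in the gas phase. Next to it stands a barrier of 21.8 kcal/mol in electronic energy above the complex of the two partners at B3LYP-D3(BJ)/def2-SVP in the gas phase. Keep basis-set superposition in mind: with a double-zeta basis, partners that sit close use each other's basis functions, so the complex and the saddle point both come out a few kcal/mol too low relative to the separated molecules.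

A note on the frontier orbitals, for later reference: the gap from the HOMO of partner A to the LUMO of partner B at B3LYP-D3(BJ)/def2-SVP, 5.3 eV, is larger than the gap from the HOMO of partner B to the LUMO of partner A at B3LYP-D3(BJ)/def2-SVP, 4.8 eV.

On the medium, going from the gas phase to the SMD (solvation model based on density) continuum model of toluene at B3LYP-D3(BJ)/def2-SVP, in electronic energy, moves the barrier, counted from the separated molecules, by 0.8 kcal/mol, which counts as about the same. With the other solvent, going from the gas phase to the SMD (solvation model based on density) continuum model of acetonitrile at B3LYP-D3(BJ)/def2-SVP, in electronic energy, raises the barrier, counted from the separated molecules, by 1.3 kcal/mol.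

The step as a whole has a reaction energy in electronic energy between the minima at the two ends of the path at ωB97M-V/def2-TZVP//B3LYP-D3(BJ)/def2-SVP in the gas phase that comes to -31.1 kcal/mol.

Last, the height of the saddle comes out as a barrier of 26.6 kcal/mol in electronic energy above the complex of the two partners at ωB97M-V/def2-TZVP//B3LYP-D3(BJ)/def2-SVP in the gas phase. The blind forecast of 27.0 kcal/mol for the barrier in electronic energy above the complex of the two partners at ωB97M-V/def2-TZVP//B3LYP-D3(BJ)/def2-SVP in the gas phase lies 0.4 kcal/mol over the calculated value and counts as a hit.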